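Student: What happens, bond by bond, in `O=[C:4]=[C:7](Cl)Cl.CO[C:8]#[C:3]C(F)(F)F>>CO[C:8]1=[C:3](C(F)(F)F)[C:7](Cl)(Cl)[C:4]1=O`?

Tutor: Start with the bonds. C7-C3 and C4-C8 have to form, and these are the new links between the two molecules. The drawing shows no bond that breaks outright. Existing bonds change as well: C7-C4 drops to a single bond, and C8-C3, drawn triple on the left, is drawn double on the right. The step drawn here, read from left to right, is a [2+2] cycloaddition of a ketene with an alkyne to a cyclobutenone. Partner A is `O=[C:4]=[C:7](Cl)Cl`, which bears C4 and C7, and partner B is `CO[C:8]#[C:3]C(F)(F)F`, which bears C3 and C8.

Now look at what sits on the reacting atoms. C4 carries the oxygen of the carbonyl group, and C7 carries two chlorines. On the other molecule, C8 carries the methoxy group and C3 carries the trifluoromethyl group. In the product C4 is joined to C8 and C7 to C3, so a ring closes through those four carbons. The ring in the product has four members.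

A word on terms: by bond order is meant the Wiberg bond order in the IAO basis, by charge the IAO charge, at B3LYP-D3(BJ)/def2-SVP. With that settled, here is what stays open. Do the two new bonds grow in step, or does one run ahead at the saddle point? Which partner gives electrons? What does it cost to bend each partner into shape? How high is the barrier, and where does the step end?

Take the geometry of the saddle point. The optimised structure has 2.95 Å for C7-C3 and 1.84 Å for C4-C8 at the transition state. The finished ring has C7-C3 at 1.51 Å at the product end of the path and C4-C8 at 1.51 Å. Back at the saddle point, the new links show C4-C8 with a bond order of 0.42 at the transition state and C7-C3 with a bond order of 0.11. The bonds of the starting molecules show C7-C4 with a bond order of 1.44 and C8-C3 with a bond order of 2.18.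

Which new bond has come further? C4-C8 is further along than C7-C3 at the transition state. In numbers, C4-C8 stands at 43% of its change in bond order at the transition state, and C7-C3 stands at 11% of its change in bond order. On average the two forming bonds stand at 27% of their change in bond order. As for the place on the path, the saddle point is early.

Now the electrons. Each partner can pair its HOMO with the LUMO of the other. The gap from the HOMO of partner A to the LUMO of partner B at B3LYP-D3(BJ)/def2-SVP, 6.7 eV, is larger than the gap from the HOMO of partner B to the LUMO of partner A at B3LYP-D3(BJ)/def2-SVP, 4.9 eV. At the saddle point, partner B has given up 0.15 e of charge at the transition state, and partner A has taken up 0.15 e of charge at the transition state.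

For the energies, energies are given in electronic energy at ωB97M-V/def2-TZVP//B3LYP-D3(BJ)/def2-SVP in the gas phase and a barrier is counted from the complex of the two partners, unless something else is named. Bending each partner into its shape at the saddle point has a price: the electronic distortion energy of partner B at B3LYP-D3(BJ)/def2-SVP in the gas phase, 7.3 kcal/mol, is smaller than that of partner A, 20.4 kcal/mol. Set against that price is an electronic interaction energy of -11.5 kcal/mol between the two distorted partners at the transition state at B3LYP-D3(BJ)/def2-SVP in the gas phase.

How high is the climb? The calculation gives a barrier of 26.9 kcal/mol in electronic energy above the complex of the two partners at ωB97M-V/def2-TZVP//B3LYP-D3(BJ)/def2-SVP in the gas phase. The step closes with a reaction energy of -61.5 kcal/mol in electronic energy between the minima at the two ends of the path at ωB97M-V/def2-TZVP//B3LYP-D3(BJ)/def2-SVP in the gas phase.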